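`CC[C:4]#[N+:5][S-:7].CCC[C:2]#[N:9]`

The one change on the board is the group on C2: a propyl group in `CCCC#N`, a 3,5-difluorophenyl group in `N#Cc1cc(F)cc(F)c1`. Everything else stays put, including the other reactant, `CCC#[N+][S-]`. Let us write both reactions out, the propyl member as `CC[C:4]#[N+:5][S-:7].CCC[C:2]#[N:9]>>CCC[c:2]1[s:7][n:5][c:4](CC)[n:9]1` and the 3,5-difluorophenyl member as `CC[C:4]#[N+:5][S-:7].Fc1cc(F)cc([C:2]#[N:9])c1>>CC[c:4]1[n:5][s:7][c:2](-c2cc(F)cc(F)c2)[n:9]1`. Two bonds form, C4-N9 and S7-C2. We stay with the drawings for a moment and look at where the varied group stands. It sits directly on C2, an atom that gains a bond, S7-C2. Its neighbour N9 is the end of the other new bond, C4-N9.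

What, then, is open? What does exchanging this one group do to the barrier? What does each transition state look like, bond by bond? And where does each step end?

One convention for the whole board: energies are given in electronic energy at ωB97M-V/def2-TZVP//B3LYP-D3(BJ)/def2-SVP in the gas phase and a barrier is counted from the separated molecules, unless something else is named. In the calculation, from the 3,5-difluorophenyl member to the propyl member the barrier in electronic energy above the separated molecules at ωB97M-V/def2-TZVP//B3LYP-D3(BJ)/def2-SVP in the gas phase goes up by 1.5 kcal/mol, from 5.7 kcal/mol to 7.2 kcal/mol.

Now we turn to the transition states, with a second convention: by bond order is meant the Wiberg bond order in the IAO basis, by charge the IAO charge, at B3LYP-D3(BJ)/def2-SVP. The group stands on C2. The bond to ask about next is S7-C2. How long is it at each saddle point? The optimised structures show 2.05 Å for C4-N9 and 2.64 Å for S7-C2 at the transition state of the propyl member, and 2.10 Å for C4-N9 and 2.61 Å for S7-C2 at the transition state of the 3,5-difluorophenyl member. The two members are about the same in the S7-C2 distance, the charge on C4, the charge on N9 and the charge on C2, all at the transition state. Then comes C4-N9, the bond at the neighbouring N9: C4-N9 at the transition state of the propyl member, 2.05 Å, is shorter than that bond at the transition state of the 3,5-difluorophenyl member, 2.10 Å.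

Which of the two new bonds has come further at each saddle point? C4-N9 and S7-C2 are about equally far along at the transition state of the propyl member, and S7-C2 and C4-N9 are about equally far along at the transition state of the 3,5-difluorophenyl member. As for the place of the saddle point on the path, the transition state is early in both members. S7 is the atom that meets C2, and there the charge on S7 at the transition state of the propyl member, -0.08 e, is more negative than that at the transition state of the 3,5-difluorophenyl member, -0.05 e.

Where does each step end? The reaction energy in electronic energy between the separate, relaxed molecules of the two sides at ωB97M-V/def2-TZVP//B3LYP-D3(BJ)/def2-SVP in the gas phase for the 3,5-difluorophenyl member, -58.6 kcal/mol, is lower than that for the propyl member, -54.6 kcal/mol.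

And how far does the effect on the barrier hang on the level? The barrier in electronic energy above the separated molecules at B3LYP-D3(BJ)/def2-SVP in the gas phase for the propyl member, 3.7 kcal/mol, is higher than that for the 3,5-difluorophenyl member, 1.9 kcal/mol.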